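What is the barrier of the step `[CH3:5][OH:4].N#Cc1cccc([N:9]=[CH2:6])c1>>[CH2:5]=[O:4].N#Cc1cccc([NH:9][CH3:6])c1`, and how does its value vary with the way it is counted?

In the alcohol, C5 carries O4 and H5, and O4 carries H4. In the imine, C6 is a methylene end joined by a double bond to N9, and N9 sits on a benzene ring that bears a cyano group in the meta position. The bonds H5-C6 and H4-N9 form, while H5-C5 and O4-H4 break. C5-O4 rises to a double bond, and C6-N9 drops to a single bond.

As drawn, from left to right, this step is an uncatalysed transfer of two hydrogens from an alcohol to an imine.

The forecaster reasoned that the cyano group would make C6 readier to take a hydride-like hydrogen and, mistakenly, that it would make N9 a better proton acceptor, when in fact it withdraws electrons and makes N9 less basic. The forecaster reasoned that methanol would be a poor hydride donor, so the transfer of H5 should be the expensive part. The forecaster mistakenly reasoned that hydrogenation of a carbonyl would release slightly more energy than hydrogenation of an imine, though for comparable compounds it is usually the imine that releases more. The forecaster concluded that the step should be close to thermoneutral and slightly uphill.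

Barriers are counted from the separated molecules; unless something else is named they are given in electronic energy, in the gas phase, at ωB97M-V/def2-TZVP//B3LYP-D3(BJ)/def2-SVP. The calculation puts the step at a barrier of 28.8 kcal/mol in electronic energy above the separated molecules at ωB97M-V/def2-TZVP//B3LYP-D3(BJ)/def2-SVP in the gas phase. The blind forecast of 38.0 kcal/mol for the barrier in electronic energy above the separated molecules at ωB97M-V/def2-TZVP//B3LYP-D3(BJ)/def2-SVP in the gas phase was 9.2 kcal/mol too high.

The two partners can also meet first and form a complex. That start gives a barrier of 35.5 kcal/mol in electronic energy above the complex of the two partners at ωB97M-V/def2-TZVP//B3LYP-D3(BJ)/def2-SVP in the gas phase. How far apart do the two zeros lie? Counted from the complex of the two partners the barrier in electronic energy at B3LYP-D3(BJ)/def2-SVP in the gas phase is 11.8 kcal/mol higher than counted from the separated molecules. Keep basis-set superposition in mind: with a double-zeta basis, partners that sit close use each other's basis functions, so the complex and the saddle point both come out a few kcal/mol too low relative to the separated molecules.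

Now the geometries stay fixed and the electronic method changes. On the geometries optimised at B3LYP-D3(BJ)/def2-SVP, the saddle point's and those of the minima on both sides, the barrier in electronic energy above the separated molecules in the gas phase comes to 17.0 kcal/mol at B3LYP-D3(BJ)/def2-SVP, 28.5 kcal/mol at M06-2X/6-311+G(d,p), 25.8 kcal/mol at M06-2X/6-31G(d), 15.3 kcal/mol at PBE0-D3(BJ)/def2-SVP and 28.8 kcal/mol at ωB97M-V/def2-TZVP. Against the geometry's own level, in electronic energy in the gas phase, the change from B3LYP-D3(BJ)/def2-SVP to M06-2X/6-311+G(d,p)//B3LYP-D3(BJ)/def2-SVP raises the barrier, counted from the separated molecules, by 11.5 kcal/mol. Likewise, in electronic energy in the gas phase, the change from B3LYP-D3(BJ)/def2-SVP to M06-2X/6-31G(d)//B3LYP-D3(BJ)/def2-SVP raises the barrier, counted from the separated molecules, by 8.8 kcal/mol. In the other direction, in electronic energy in the gas phase, the change from B3LYP-D3(BJ)/def2-SVP to PBE0-D3(BJ)/def2-SVP//B3LYP-D3(BJ)/def2-SVP lowers the barrier, counted from the separated molecules, by 1.7 kcal/mol.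

Solvent models come last. For acetonitrile, going from the gas phase to a conductor-like polarizable continuum model of acetonitrile at B3LYP-D3(BJ)/def2-SVP, in electronic energy, raises the barrier, counted from the separated molecules, by 1.8 kcal/mol. With the second acetonitrile model, going from the gas phase to the SMD (solvation model based on density) continuum model of acetonitrile at B3LYP-D3(BJ)/def2-SVP, in electronic energy, moves the barrier, counted from the separated molecules, by 0.8 kcal/mol, which counts as about the same. For toluene, going from the gas phase to a conductor-like polarizable continuum model of toluene at B3LYP-D3(BJ)/def2-SVP, in electronic energy, raises the barrier, counted from the separated molecules, by 1.1 kcal/mol. With the second toluene model, going from the gas phase to the SMD (solvation model based on density) continuum model of toluene at B3LYP-D3(BJ)/def2-SVP, in electronic energy, moves the barrier, counted from the separated molecules, by 0.3 kcal/mol, which counts as about the same.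

Where does the step lead? The path shows a reaction energy in electronic energy between the minima at the two ends of the path at B3LYP-D3(BJ)/def2-SVP in the gas phase that comes to -7.0 kcal/mol. The path also has a reaction energy in electronic energy between the minima at the two ends of the path at ωB97M-V/def2-TZVP//B3LYP-D3(BJ)/def2-SVP in the gas phase that comes to -6.2 kcal/mol. The step has a reaction energy in electronic energy between the separate, relaxed molecules of the two sides at ωB97M-V/def2-TZVP//B3LYP-D3(BJ)/def2-SVP in the gas phase that comes to -7.2 kcal/mol. The blind forecast of 2.0 kcal/mol for the reaction energy in electronic energy between the separate, relaxed molecules of the two sides at ωB97M-V/def2-TZVP//B3LYP-D3(BJ)/def2-SVP in the gas phase was 9.2 kcal/mol too high.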